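Read the groups off the drawing: `C=[C:1](C)[CH2:6][OH:7].NC[CH:5]=[O:2]>>[O:7]=[CH2:6].C=[C:1](C)[CH:5](CN)[OH:2]`. In the alcohol, C1 is an alkene carbon that carries a methyl group, a methylene end and C6. C6 in turn carries the hydroxyl group, which is O7 with its hydrogen H7. In the aldehyde, C5 is the carbonyl carbon, double-bonded to O2, and its neighbour is the aminomethyl group. On the right of the arrow stand `[CH2:6]=[O:7]`, made of C6 and O7, and `C=[C:1](C)[CH:5]([OH:2])CN`, a new alcohol with the former H7 on O2. C1 keeps its methyl group and its double bond to the methylene end on both sides of the arrow. Two bonds form, C1-C5 and H7-O2. Two bonds break, C6-C1 and O7-H7. C6-O7 rises to a double bond and C5-O2 drops to a single bond. At the transition state the reacting atoms C1, C5, O2, H7, O7 and C6 form a ring of six atoms.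

What would one expect from these structures alone? The forecaster reasoned that all four bond changes belong to one cyclic flow of electrons. It thought that this should give a single transition state and one stage, with no hidden intermediate. The forecaster judged the hydrogen shift between the two oxygens to be the cheapest motion in the step. It expected O7-H7 to stretch before C6-C1 breaks, with C1-C5 forming alongside and C6-C1 giving way last. The forecaster thought that formaldehyde would be a poor carbonyl to release. It reasoned that the step should be roughly level or mildly uphill, so the transition state should lie near the middle of the path. The forecaster argued that the methyl group on C1 would make that carbon a better attacker and would lower the barrier. The aminomethyl group on C5 should matter little because the amine is remote. The forecaster reasoned that this transfer would have no acid to assist it, and it judged the barrier from that.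

Now to the calculation. Energies are given in electronic energy at B3LYP-D3(BJ)/def2-SVP in the gas phase, unless something else is named, and a barrier is counted from the complex of the two partners. For the bonds, the bond orders are of Wiberg's kind, in the IAO basis.

Four distances carry the story: the two bonds being made and the two being lost. Here they are near the start of the stretch. At 2% of the stretch of the path in which the bonds change the electronic energy at B3LYP-D3(BJ)/def2-SVP in the gas phase is 21.2 kcal/mol above the complex of the two partners, with C1-C5 at 2.42 Å (bond order 0.07), H7-O2 at 1.61 Å (0.12), C6-C1 at 1.55 Å (0.97), O7-H7 at 0.98 Å (0.75).

Where does the top of the climb lie? The transition state lies at 48% of the stretch of the path in which the bonds change. At that saddle point the calculation finds a barrier in electronic energy above the complex of the two partners at B3LYP-D3(BJ)/def2-SVP in the gas phase that comes to 57.9 kcal/mol. Beside it stands a barrier in electronic energy above the complex of the two partners at ωB97M-V/def2-TZVP//B3LYP-D3(BJ)/def2-SVP in the gas phase that comes to 62.5 kcal/mol. As to the height, the blind forecast of 37.0 kcal/mol for the barrier in electronic energy above the complex of the two partners at B3LYP-D3(BJ)/def2-SVP in the gas phase was 20.9 kcal/mol too low. The blind forecast that the transition state would be central holds: judged by how far the bond changes have come, the transition state is central.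

Do the bonds change together or one after the other? Along the path C1-C5 and H7-O2 change together. C1-C5 is half changed at 45% of the stretch of the path in which the bonds change, and H7-O2 is half changed at 46% of that stretch. On the sequence of the hydrogen and the carbon bond: the blind forecast that O7-H7 would change before C6-C1 along the path stays open: the calculation does not settle it. And how many stages does the whole path have? The forecast that the path would run in one stage holds: the path has a single stage.

Beyond the top, look at the same four bonds again, now with C6-C1 and O7-H7 in view. At 75% of the stretch of the path in which the bonds change the electronic energy at B3LYP-D3(BJ)/def2-SVP in the gas phase is 39.6 kcal/mol above the complex of the two partners, with C1-C5 at 1.65 Å (bond order 0.88), H7-O2 at 0.99 Å (0.73), C6-C1 at 2.08 Å (0.24), O7-H7 at 1.56 Å (0.14).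

Note that the point at 75% of that stretch is not the path's end: its energy stands 30.9 kcal/mol above the minimum at the product end of the path. The calculation gives a reaction energy in electronic energy between the minima at the two ends of the path at B3LYP-D3(BJ)/def2-SVP in the gas phase that comes to 8.7 kcal/mol.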